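`C[CH:3](C)[C:2](N)(N(N)N)[OH:6]`

The ring in which the bonds change at the saddle point of this step has four members, C3, C2, O6 and H6, and the step as drawn is `C[CH:3](C)[C:2](N)(N(N)N)[OH:6]>>C[CH2:3]C.NN(N)[C:2](N)=[O:6]`. The steps of one class all share one pattern of changing bonds between the same elements; in this step a carbon-hydrogen bond forms, a carbon-carbon bond breaks, a hydrogen-oxygen bond breaks and a carbon-oxygen single bond becomes a double bond; the members are steps that start from one molecule, taken from two public data sets and computed anew. The sorting looks at the changing bonds and at which of them share an atom, at nothing beyond in the molecule; the members hold up to 10 non-hydrogen atoms. The reactant `C[CH:3](C)[C:2](N)([OH:6])N(N)N` is one open-chain, neutral molecule built around the saturated carbon C2. Four groups stand on C2: a hydroxyl group made up of O6 and H6, an amino group, a nitrogen that itself bears two amino groups, and an isopropyl group attached through its central carbon C3. Besides its bond to C2, C3 carries two methyl groups and one hydrogen. O6 is bonded to C2 and H6 and to nothing else. The step divides this molecule into two neutral products: C3-C2 breaks, H6-O6 breaks, C3-H6 forms, and C2-O6 rises to a double bond. One product, `C[CH2:3]C`, is propane, in which C3 bears two hydrogens, the former H6 among them. The other, `N[C:2](=[O:6])N(N)N`, is a carbonyl compound: C2 now has three neighbours, and O6 is a carbonyl oxygen that bears no hydrogen. In this class one molecule passes through the saddle point; level, geometries and harmonic frequencies: B3LYP-D3(BJ)/def2-SVP, gas phase; both barriers count from the minimum at the reactant end of the path. The zero-point energy is the vibrational energy left at absolute zero; the saddle point's share less the starting point's is added to the electronic barrier. With zero-point energy the barrier of this step reads 44.5 kcal/mol, in electronic energy 48.9 kcal/mol: they differ by the correction, -4.4 kcal/mol. Over 191 counted steps of the class: a median correction of -4.9 kcal/mol, -5.7 kcal/mol to -3.9 kcal/mol for four in five; this step's correction lies inside that range. On a further step of the class take 4.9 kcal/mol off the electronic barrier and keep a margin of 1.0 kcal/mol: that held in at least four of five counted steps. Here: 44.0 kcal/mol with the median correction, 44.5 kcal/mol by the calculation: 0.5 kcal/mol apart, inside the margin.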